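Bonds to make and break in `N[C:7](=O)[NH:4][CH2:2]O>>[H]/[N:4]=[CH:2]\O.N[CH:7]=O`: C7-H2 to make, C2-H2 and N4-C7 to break. The bonds that change in this step: a carbon-hydrogen bond forms, a carbon-hydrogen bond breaks, a carbon-nitrogen bond breaks and a carbon-nitrogen single bond becomes a double bond; the members of its class, steps that start from one molecule, drawn from two public data sets and recomputed here, share this pattern. In the steps of one class the same bonds change and the same ones share an atom; the members have at most 10 non-hydrogen atoms. The reactant is one small open-chain molecule, a urea with a hydroxymethyl group on one of its nitrogens. Reading along the chain: an amino group and a carbonyl oxygen sit on C7, the carbonyl carbon. C7 is joined to N4, which carries one hydrogen of its own and links on to C2. C2 is the hydroxymethyl carbon: it carries the hydroxyl oxygen, H2 and a further hydrogen. All three species are drawn neutral, and none of them holds a ring. At the saddle point the reacting atoms H2, C2, N4 and C7 form a ring of four atoms. One molecule gives two. The product holding C7 is formamide, where C7 bears the former H2 in the place of N4. In the other product, an imine with a hydroxyl group on its carbon, C2-N4 rises to a double bond, and C2 bears the hydroxyl group and one hydrogen. One level throughout, B3LYP-D3(BJ)/def2-SVP, geometries and harmonic frequencies included; 298.15 K, an ideal gas at 1 atm; in this class one molecule passes through the saddle point; each barrier is taken from the minimum at the reactant end of the path. Three terms lead from the electronic barrier to the free energy of activation: zero-point energy, thermal enthalpy, and minus the temperature times the entropy, each as a change. -5.3 kcal/mol: that is the correction of this step, whose barrier is 95.3 kcal/mol in electronic energy and 90.0 kcal/mol in free energy. A lone molecule gives up neither its translation nor much of its rotation on the way up, so the entropy term stays small: -0.4 kcal/mol. 83 steps of the class are counted: their median correction is -3.5 kcal/mol, and four of five run from -5.1 kcal/mol to -2.4 kcal/mol; this step's correction lies under that range. To estimate a further step of this class, take 3.5 kcal/mol off its electronic barrier and expect to be within 1.6 kcal/mol, as for at least four in five counted steps. Here: 91.8 kcal/mol with the median correction, 90.0 kcal/mol by the calculation: 1.8 kcal/mol apart, outside the margin.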